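I start with the drawing: `COC(=O)C[N+:5](=[CH2:8])[O-:2].c1cncc([C:6]#[CH:9])c1>>COC(=O)C[N:5]1[CH2:8][C:6](c2cccnc2)=[CH:9][O:2]1`. N5 carries O2, the methylene end C8, and a second methylene group that leads on to the methyl ester. So the ester group sits one carbon away from N5. In the alkyne, C6 bears the pyridine ring and C9 bears only hydrogen. C8-C6 is a new bond. O2-C9 is the other new bond. C8-N5 drops to a single bond. The product ring has five atoms: N5, C8, C6, C9 and O2.

The step drawn here, read from left to right, is a 1,3-dipolar cycloaddition of a nitrone to an alkyne.

How hard should the climb be? The forecaster reasoned that an alkyne would be a weaker partner than an activated alkene. It reasoned that the linear alkyne would have to bend and that the planar nitrone would have to distort. The forecaster thought the pyridine ring would lower the empty orbital of the alkyne. What about the far end of the path? The forecaster reasoned that two pi bonds would be traded for two sigma bonds. It expected the second pi bond of the alkyne to become a stronger ring double bond, and it concluded that the step would run strongly downhill.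

Now I need a convention for the energies. Here the level is ωB97M-V/def2-TZVP//B3LYP-D3(BJ)/def2-SVP in the gas phase, energies are told in electronic energy and a barrier is measured from the separated molecules, save where something else is named. I take the saddle point first, and the calculation gives a barrier of 10.6 kcal/mol in electronic energy above the separated molecules at ωB97M-V/def2-TZVP//B3LYP-D3(BJ)/def2-SVP in the gas phase. The blind forecast of 16.0 kcal/mol for the barrier in electronic energy above the separated molecules at ωB97M-V/def2-TZVP//B3LYP-D3(BJ)/def2-SVP in the gas phase proved 5.4 kcal/mol too high.

Next I move the zero. The two partners can meet in a complex, and I count from there. That start yields a barrier of 17.7 kcal/mol in electronic energy above the complex of the two partners at ωB97M-V/def2-TZVP//B3LYP-D3(BJ)/def2-SVP in the gas phase. I turn to the gap between the two zeros. Counted from the complex of the two partners the barrier in electronic energy at B3LYP-D3(BJ)/def2-SVP in the gas phase is 10.4 kcal/mol higher than counted from the separated molecules. The depth of the complex is no sharp number here: in a double-zeta basis close partners borrow each other's basis functions, and that lowers both the complex and the transition state by a few kcal/mol against the separated molecules.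

Now I keep the structures and change the method. Level after level on the same structures (the saddle point and the minima on both sides, from B3LYP-D3(BJ)/def2-SVP), the barrier in electronic energy above the separated molecules in the gas phase reads 4.5 kcal/mol at B3LYP-D3(BJ)/def2-SVP, 3.5 kcal/mol at PBE0-D3(BJ)/def2-SVP, 7.6 kcal/mol at ωB97X-D/def2-SVP and 10.6 kcal/mol at ωB97M-V/def2-TZVP. One shift I write down by itself. With B3LYP-D3(BJ)/def2-SVP as the reference, ωB97X-D/def2-SVP//B3LYP-D3(BJ)/def2-SVP gives a barrier, counted from the separated molecules, that is 3.1 kcal/mol higher, in electronic energy in the gas phase.

Last comes the place where the step leads. The path ends with a reaction energy that comes to -46.5 kcal/mol in electronic energy between the minima at the two ends of the path at ωB97M-V/def2-TZVP//B3LYP-D3(BJ)/def2-SVP in the gas phase. I also note a reaction energy that comes to -43.9 kcal/mol in electronic energy between the minima at the two ends of the path at B3LYP-D3(BJ)/def2-SVP in the gas phase. The separated molecules give a reaction energy that comes to -53.7 kcal/mol in electronic energy between the separate, relaxed molecules of the two sides at ωB97M-V/def2-TZVP//B3LYP-D3(BJ)/def2-SVP in the gas phase. The blind forecast of -42.0 kcal/mol for the reaction energy in electronic energy between the separate, relaxed molecules of the two sides at ωB97M-V/def2-TZVP//B3LYP-D3(BJ)/def2-SVP in the gas phase proved 11.7 kcal/mol too high.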